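The forecaster reasoned that the quaternary carbon would shift from the carbonyl carbon to the amidine carbon in a single event. What can be read off the drawn structures is this. The reactant `C[C:1]1(C)C[C:9](N)=[N:5][C:2]1=O` is a five-membered ring in which C1 carries two methyl groups and is bonded to the carbonyl carbon C2. C2 is bonded to the ring nitrogen N5, and N5 is doubly bonded to C9, which carries the amino group. A methylene carbon joins C9 and C1. In the product `C[C:1]1(C)C[C@@:9]1(N)[N:5]=[C:2]=O` the C1-C2 bond breaks and the C1-C9 bond forms, so a three-membered ring of C1, the methylene carbon and C9 stands where the five-membered ring stood. C9-N5 drops to a single bond, C2-N5 rises to a double bond, and C2 with its oxygen hangs from N5 as an isocyanate group. The four reacting atoms C1, C2, N5 and C9 form a ring at the transition state.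

The forecaster argued that an alkyl shift of this kind would have no easy orbital channel. It reasoned that the old carbon-carbon bond should be largely given up while the new one is still weak, so the barrier was expected to be high. The forecaster thought that the two methyl groups would help to carry whatever cationic or radical character C1 acquires between its two partners. It reasoned, mistakenly, that they would also pinch the angle at the methylene carbon and hold C1 close to C9; such a pair of methyl groups pinches the angle at its own carbon, here C1. The forecaster judged that the small ring and the loss of amidine conjugation would cost energy, and that the cumulated isocyanate group would repay part of it. From that balance the transition state was expected to be central. Both changing bonds were expected to be stretched to similar lengths, and the breaking bond should then be the slightly longer one.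

Geometry comes before energy. At the saddle point the calculation gives lengths of 2.00 Å for C1-C9 and 2.36 Å for C1-C2 at the transition state. For the electronic side of the same picture, by bond order is meant the Wiberg bond order in the IAO basis, by charge the IAO charge, at B3LYP-D3(BJ)/def2-SVP on the data set's geometries. The calculation assigns a bond order of 0.40 for C1-C9 at the transition state and a bond order of 0.21 for C1-C2. On how much of its change each has made: C1-C9 has made 43% of its change in bond order, and C1-C2 has made 77% of its change in bond order. The two bonds to nitrogen show a bond order of 1.62 for C2-N5 and a bond order of 1.03 for C9-N5.

Now the energies need a convention: what follows is electronic energy at B3LYP-D3/TZVP in the gas phase wherever nothing else is named, with each barrier counted from the reactant as the data set optimised it on its own. The energies are the RGD1 data set's own, at B3LYP-D3/TZVP; the set assigned the saddle point to this reaction with a trained classifier and reports no path followed from it at a DFT level; bond orders and charges are ours, at B3LYP-D3(BJ)/def2-SVP on the data set's geometries. For the forward step the calculation gives a barrier of 70.5 kcal/mol in electronic energy at B3LYP-D3/TZVP in the gas phase (above the reactant as the data set optimised it on its own). Between the two sides it gives a reaction energy of 30.0 kcal/mol in electronic energy at B3LYP-D3/TZVP in the gas phase (between the molecules of the two sides, each as the data set optimised it on its own). For the way back it gives a 40.6 kcal/mol reverse barrier in electronic energy at B3LYP-D3/TZVP in the gas phase (above the product as the data set optimised it on its own).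

The verdicts can be taken item by item. On the height of the barrier, the blind forecast of 52.0 kcal/mol for the barrier in electronic energy at B3LYP-D3/TZVP in the gas phase (above the reactant as the data set optimised it on its own) came out 18.5 kcal/mol too low. On the forming bond, the blind forecast of 2.10 Å for C1-C9 at the transition state came out 0.10 Å too long, which counts as a hit. On the breaking bond, the forecast of 2.15 Å for C1-C2 came out 0.21 Å too short. On the position of the saddle point, the blind forecast that the transition state would be central does not hold: the transition state is late.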